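Notes to self on a group transfer to ethylene. What the forecaster could see: the structures of both sides, the list of bonds that change, the method and the medium. What it could not see: any number from the calculation.

The structures come before anything else. The reactants are `N[NH:6][N:4](O)[CH2:8]O` and `[CH2:3]=[CH2:1]`; the products are `O[CH2:8][CH2:1][CH3:3]` and `N/[N:6]=[N:4]/O`. In the reactant, N6 carries H6 and an amino group, N4 carries a hydroxyl group and the hydroxymethyl carbon C8. Between the two sides, C3-H6 forms and C8-C1 forms, while H6-N6 breaks and C8-N4 breaks. N4-N6 is drawn single in the reactant and double in the product; C1-C3 is drawn double in ethylene and single in the propanol chain. The six reacting atoms N6, N4, C8, C1, C3 and H6 make up a ring at the transition state.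

Now the forecast. The forecaster reasoned that handing over an alkyl carbon should be harder than handing over a hydrogen. It reasoned that ethylene has no polarising substituent, and that the hydroxymethyl group would give only weak help to the loosening bond between C8 and N4. The forecaster thought that the hydroxyl on N4 and the amino group on N6 would make the nitrogen fragment a good leaving unit, which should take something off the cost. From this weighing the forecaster concluded where the barrier should lie. For the geometry, the forecaster pictured the hydrogen roughly in the middle of its transfer from N6 to C3. It expected the bond between C8 and N4 to be stretched past its normal length. The forecaster judged that bond making and bond breaking would be about equally progressed, so it expected a central transition state.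

Then the calculation, geometry before energies. The saddle point shows 1.44 Å for C3-H6 and 2.44 Å for C8-C1 and 1.20 Å for H6-N6 and 2.33 Å for C8-N4 at the transition state. A note on definitions: charges are IAO charges and bond orders are Wiberg bond orders in the IAO basis, at B3LYP-D3(BJ)/def2-SVP on the data set's geometries. The two breaking bonds side by side: the bond order of H6-N6 at the transition state, 0.55, is larger than that of C8-N4, 0.34. The two forming bonds side by side: the bond order of C3-H6 at the transition state, 0.34, and that of C8-C1, 0.36, are about the same. The two bonds that change only in order show up as N4-N6 with a bond order of 1.33 at the transition state and C1-C3 with a bond order of 1.49. On how far each of the four has come: at the transition state, C3-H6, C8-C1 and H6-N6 are about equally far along, and C8-N4 has made 65% of its change in bond order at the transition state. Over the whole set, on average the four forming and breaking bonds stand at 44% of their change in bond order.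

For the energies, the convention: unless something else is named, an energy here is an electronic energy at B3LYP-D3/TZVP in the gas phase, and a barrier is counted from the separate reactants, each as the data set optimised it on its own. The saddle point and the energies, at B3LYP-D3/TZVP, come from the RGD1 data set, which assigned the saddle point to this reaction with a trained classifier and reports no path followed from it at a DFT level; ours, on the data set's geometries, are the bond orders and charges, at B3LYP-D3(BJ)/def2-SVP. The calculation gives a barrier in electronic energy at B3LYP-D3/TZVP in the gas phase (above the separate reactants, each as the data set optimised it on its own) that comes to 71.4 kcal/mol. For the balance between the two sides it gives a -23.9 kcal/mol reaction energy in electronic energy at B3LYP-D3/TZVP in the gas phase (between the molecules of the two sides, each as the data set optimised it on its own). For the back reaction it gives a reverse barrier in electronic energy at B3LYP-D3/TZVP in the gas phase (above the separate products, each as the data set optimised it on its own) that comes to 95.3 kcal/mol.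

The verdicts, item by item. On the barrier: the blind forecast of 40.0 kcal/mol for the barrier in electronic energy at B3LYP-D3/TZVP in the gas phase (above the separate reactants, each as the data set optimised it on its own) lies 31.4 kcal/mol under the calculated value. On the hydrogen's new bond: the blind forecast of 1.45 Å for C3-H6 at the transition state is 0.01 Å longer than the calculated value and counts as a hit. On the bond between the hydroxymethyl carbon and its nitrogen: the forecast of 2.10 Å for C8-N4 is 0.23 Å shorter than the calculated value. On the position of the saddle point: the blind forecast that the transition state would be central holds: this is a central transition state.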